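Bonds to make and break in `Fc1ccc([C:2]#[CH:7])cc1.C1CO[BH:6]O1>>Fc1ccc([C:2](=[CH2:7])[B:6]2OCCO2)cc1`: C2-B6 forms, C7-H6 forms, B6-H6 breaks. As drawn, from left to right, this step is a hydroboration of an alkyne by a free monomeric borane, boron and hydrogen adding to one side over four centres.

Reading the left side: C2 is the inner carbon of the triple bond and carries the benzene ring, with the fluorine para to that ring's link to C2. C7 is the terminal carbon and has one hydrogen of its own, which is a different atom from H6. H6 sits on B6, and B6 also holds two ring oxygens. The ring of the borane has five atoms: boron, two oxygens and two carbons.

Reading the right side: C2 now carries B6 and the benzene ring, and C7 is a methylene end, with the former H6 beside its own hydrogen. Each alkyne carbon gets one new partner: C2 takes B6 and C7 takes H6. H6 is the one hydrogen that changes partners, leaving boron for carbon. C2-C7 is drawn triple on the left and double on the right. The atoms to keep in view are B6, H6, C2 and C7, with three distances to follow, each with a bond order.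

Conventions for these notes: unless something else is named, an energy here is an electronic energy at B3LYP-D3(BJ)/def2-SVP in the gas phase and a barrier is counted from the complex of the two partners. Also, by bond order is meant the Wiberg bond order in the IAO basis.

Walking along the path from the reactant end, the place to look is boron and the two alkyne carbons. For C2-B6, C7-H6 and B6-H6, the point at 3% of the stretch of the path in which the bonds change has an electronic energy at B3LYP-D3(BJ)/def2-SVP in the gas phase of 21.8 kcal/mol above the complex of the two partners, with 2.40 Å for C2-B6 (bond order 0.12), 2.28 Å for C7-H6 (0.00), 1.20 Å for B6-H6 (0.92).

H6 is the atom to watch next, with its two distances, to B6 and to C7, and C2-B6 beside them. For these same bonds, the point at 49% of that stretch has an energy of 37.8 kcal/mol, with 1.82 Å for C2-B6 (bond order 0.46), 1.74 Å for C7-H6 (0.13), 1.26 Å for B6-H6 (0.69). The path goes on beyond the point at 49% of that stretch: the energy there is still 81.1 kcal/mol above the minimum at the product end of the path. The calculation gives a reaction energy of -43.3 kcal/mol between the minima at the two ends of the path, in electronic energy at B3LYP-D3(BJ)/def2-SVP in the gas phase.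

Where does the transition state lie? The transition state lies at 52% of the stretch of the path in which the bonds change.

How high does the path go? The step has a barrier that comes to 38.1 kcal/mol above the complex of the two partners, in electronic energy at B3LYP-D3(BJ)/def2-SVP in the gas phase. Next to it stands a barrier that comes to 39.4 kcal/mol above the complex of the two partners, in electronic energy at ωB97M-V/def2-TZVP//B3LYP-D3(BJ)/def2-SVP in the gas phase.

Of the two new bonds, C2-B6 and C7-H6, which stands further along at the transition state? C2-B6 is further along than C7-H6 at the transition state.

Is that transition state early or late, going by bond orders? At the transition state the three forming and breaking bonds stand, on average, at 35% of their change in bond order; under 40% counts as early and over 60% as late, so it is early; the per cent of the stretch measures something else, the place on the way. Along the path the bonds change in one stage.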